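Bonds to make and break, by label, in `CC(C)C[n:3]1[n:4][n:7][c:9](C(F)(F)F)[n:1]1>>CC(C)C[N-:3][N+:1]#[C:9]C(F)(F)F.[N:4]#[N:7]`. As drawn, from left to right, this step is a loss of dinitrogen from a 2-substituted tetrazole to a nitrile imine. C9-N7 and N3-N4 are the two bonds that break. The reactant `CC(C)C[n:3]1[n:4][n:7][c:9](C(F)(F)F)[n:1]1` is a five-membered ring of four nitrogens and one carbon, running N3, N4, N7, C9, N1 and back to N3. N3 carries the isobutyl group through its methylene carbon, and C9 carries the trifluoromethyl group. Worth noting for later: no new bond joins two atoms that start apart. Cutting the two ring bonds takes out the N4-N7 unit, which leaves as `[N:4]#[N:7]`, dinitrogen, with N4-N7 as its triple bond. The open chain that remains, `CC(C)C[N-:3][N+:1]#[C:9]C(F)(F)F`, runs from the isobutyl group through N3 and N1 to C9. In it N3 bears a formal negative charge and has two neighbours, N1 bears a formal positive charge, and C9-N1 is drawn as a triple bond. C9 has two neighbours in this product, N1 and the carbon of the trifluoromethyl group. Every barrier here is an electronic energy at B3LYP-D3(BJ)/def2-SVP; each barrier stands above the reactant at its lowest located minimum; every structure stays as optimised in the gas phase; a solvent model changes the energy alone. The barrier of this step is 45.5 kcal/mol in the gas phase, 47.6 kcal/mol in a conductor-like polarizable continuum model of toluene; that makes a shift of +2.1 kcal/mol. With 274 steps of this class counted, a median shift of +1.7 kcal/mol is found, and a span of +0.6 kcal/mol to +2.0 kcal/mol for eight of ten; this step is one of the counted; it lies above that span. As for a further step of this class, the barrier in the conductor-like model of toluene is estimated as the one in the gas phase plus 1.7 kcal/mol, plus or minus 1.1 kcal/mol, the farthest that the span runs from its median; no error of a continuum model is in that margin, only the spread of the shift; at 1.1 kcal/mol the margin is over half of the median's 1.7 kcal/mol: the rule says which way the barrier shifts rather than how far. Taking this step as the case, 45.5 kcal/mol plus 1.7 kcal/mol is 47.2 kcal/mol, while the conductor-like model of toluene gives 47.6 kcal/mol; the gap, 0.4 kcal/mol, lies inside the margin; with nothing added the gap would be 2.1 kcal/mol; a step past the span's end nearer the median may still be inside the margin, which goes by the longer side.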